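`C/[CH:9]=[CH:4]/[CH:2]=[CH:6]/Cl.O=C[CH:1]=[CH2:8]>>C[C@H:9]1[CH:4]=[CH:2][C@@H:6](Cl)[C@@H:1](C=O)[CH2:8]1`

`CO/[CH:6]=[CH:2]/[CH:4]=[CH:9]/C.O=C[CH:1]=[CH2:8]>>CO[C@@H:6]1[CH:2]=[CH:4][C@H:9](C)[CH2:8][C@@H:1]1C=O`

The pair shown is made of two reactions of a single class: from left to right as drawn, a Diels-Alder reaction each time.

The one change between the two structures is the group on C6: chloro in the chloro member, methoxy in the methoxy member. On the left-hand side of each reaction stand two separate molecules. One is an open chain of four carbons, C9, C4, C2 and C6, with double bonds C9-C4 and C2-C6, a single bond C4-C2 between them, a methyl group on C9 and the changed group on C6. The other is an aldehyde with a double bond C8-C1, the formyl group on C1 and a methylene end at C8. On the right-hand side of each reaction stands one molecule built on a six-membered carbon ring. It has two bonds that the left-hand side lacks, C9-C8 and C6-C1, and these close the ring. C9-C4, C2-C6 and C8-C1 are double bonds on the left and single bonds on the right, while C4-C2 is a double bond on the right. The changed group sits directly on C6, an atom whose bonds change: on the left at the end of the chain, on the right on a ring carbon bonded to C1.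

Which member has the lower, that is the more negative, reaction energy is said only for differences above 1.0 kcal/mol; what is compared throughout is the reaction energy at B3LYP-D3(BJ)/def2-SVP in the gas phase; right-hand side less left-hand side, taken between the separate, relaxed molecules of the two sides: that is either member's reaction energy; the same structures, optimised at B3LYP-D3(BJ)/def2-SVP, are used for both kinds of energy, and the harmonic frequencies come from that level; free energy is meant at 298.15 K, with each molecule as an ideal gas at 1 atm; two molecules end as one in both reactions: translation and rotation are given up for vibration, a loss of entropy that the free energy counts and the electronic energy does not.

In electronic energy the chloro member shows a reaction energy of -43.4 kcal/mol, the methoxy member one of -36.9 kcal/mol; the difference comes to 6.5 kcal/mol, and the lower value belongs to the chloro member.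

In free energy the reaction energy of the chloro member is -24.2 kcal/mol and that of the methoxy member -18.5 kcal/mol; the difference comes to 5.7 kcal/mol, and the lower value belongs to the chloro member.

The difference, the methoxy member's reaction energy less the chloro member's, is itself a reaction energy: that of a formal exchange, the methoxy member's reaction run forwards and the chloro member's run backwards.

The step from electronic energy to free energy changes the reaction energy of the chloro member by +19.2 kcal/mol and that of the methoxy member by +18.4 kcal/mol; the difference reads +6.5 kcal/mol in electronic energy and +5.7 kcal/mol in free energy and so changes by 0.8 kcal/mol.

For this class the count runs over 3,577 pairs, which draw on 3,821 reactions: a reaction energy shifts by 18.9 kcal/mol in the median, a difference by 0.4 kcal/mol (sizes only); eight in ten differences change by 0.8 kcal/mol at most; a lower member can be named in electronic energy in 2,301 pairs: in free energy the same member is lower in 2,071, the other in none, and the call is too close in 230; that count includes this pair.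

Looking ahead to the next pair of this class, the difference in electronic energy is kept as the estimate in free energy, with 0.8 kcal/mol either way covering eight cases out of ten; the ranking is kept in 2,071 of 2,301 ranked pairs; for a single reaction energy the median shift is 18.9 kcal/mol, two times the difference's 0.4 kcal/mol or more; the counts compare one setting with the other and give no verdict on the harmonic treatment.

This pair: a change of 0.8 kcal/mol in the difference, within the 0.8 kcal/mol that covers eight pairs in ten; the ranking is the same both times: the chloro member lies lower in electronic energy and in free energy.

How often such an estimate holds was counted on some computed cases of the class; for further cases it may hold less often.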